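`C[C@:3]1(C2OCCO2)[CH2:2][C:5](=O)[O:7]1`

C3 carries a methyl group and a dioxolane ring, and its neighbour C2 is a methylene, in the reaction `C[C@:3]1(C2OCCO2)[CH2:2][C:5](=O)[O:7]1>>C[C:3](C1OCCO1)=[CH2:2].O=[C:5]=[O:7]`. The step drawn here, read from left to right, is a loss of carbon dioxide from a beta-lactone ([2+2] cycloreversion to an alkene).

The reactant, `C[C@:3]1(C2OCCO2)[CH2:2][C:5](=O)[O:7]1`, is built on a four-membered lactone ring of three carbons and one oxygen. Going round that ring, C3 is bonded to C2, C2 to C5, C5 to O7, and O7 back to C3. C5 is the carbonyl carbon of the lactone, with a double bond to an oxygen outside the ring, and O7 is the ester oxygen. C2 has two hydrogens. C3 has none: its four bonds go to O7, C2, the methyl carbon and a carbon of the dioxolane. Those four partners all differ, so C3 is a stereocentre, and the reactant is drawn with one configuration there. The dioxolane is a five-membered ring of three carbons and two oxygens. Its carbon on C3 bears one hydrogen and both ring oxygens: an acetal carbon. No atom is drawn with a formal charge.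

Two bonds of the lactone ring break: C2-C5 breaks, and C3-O7 breaks. In the same step C2-C3 rises to a double bond, and O7-C5 rises to a double bond. No bond to hydrogen changes, and the methyl group and the dioxolane ring keep all their bonds.

The products are `[CH2:2]=[C:3](C)C1OCCO1` and `O=[C:5]=[O:7]`. The first is an alkene with a new double bond: C2 is now a terminal methylene, and C3 bears the methyl group and the dioxolane ring on that double bond, with its stereocentre gone. The second is carbon dioxide, in which C5 now has a double bond to each of its two oxygens.

Counted from the reactant at its lowest located minimum; in this class one molecule passes through the saddle point; all at B3LYP-D3(BJ)/def2-SVP, geometries and harmonic frequencies too, as an ideal gas at 298.15 K and 1 atm. From electronic to Gibbs free energy a barrier adds three changes: zero-point energy, thermal enthalpy, and entropy times minus the temperature. A correction of -3.2 kcal/mol leads from 34.8 kcal/mol in electronic energy to 31.6 kcal/mol in free energy. One molecule keeps its translation and nearly all its rotation: the entropy term alone comes to -1.1 kcal/mol. Over 170 counted reactions of the class: a median of -2.9 kcal/mol, -3.4 kcal/mol to -2.3 kcal/mol for four in five; here it lies inside that range. Among these reactions a correction of -2.9 kcal/mol brought the electronic barrier to the one in free energy, within a margin of 0.6 kcal/mol, in at least four cases in five. Here: 31.9 kcal/mol with the median correction, 31.6 kcal/mol by the calculation: 0.3 kcal/mol apart, inside the margin.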